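`COc1ccc(-[n:9]2[n:1][cH:6][n:7][n:4]2)cc1`

I start with what both reactions share. Each begins from a five-membered ring of four nitrogens and one carbon, with an aryl group on N9. I write the step out for one member: `COc1ccc(-[n:9]2[n:1][cH:6][n:7][n:4]2)cc1>>COc1ccc([N-:9][N+:1]#[CH:6])cc1.[N:7]#[N:4]`. I read the drawing atom by atom. Two bonds break in this step, C6-N7 and N9-N4. The atoms N7 and N4 leave as a molecule of dinitrogen. What stays behind is an open chain: N9 bound to N1, and N1 bound to C6. The chain carries a formal negative charge on N9 and a formal positive charge on N1, and the aryl group stays on N9.

Now the one change. One reactant is `COc1ccc(-[n:9]2[n:1][cH:6][n:7][n:4]2)cc1`, with a 4-methoxyphenyl group on N9. The other is `FC(F)(F)c1ccc(-[n:9]2[n:1][cH:6][n:7][n:4]2)cc1`, with a 4-(trifluoromethyl)phenyl group in that position. I note where this sits: N9 is one end of a bond that breaks, so the varied group stands directly on a reacting atom.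

I have three questions. What happens to the barrier? What happens at the transition state? What happens at the end of the step?

I fix the convention before I take any energy: the setting, unless another is named: electronic energy, ωB97M-V/def2-TZVP//B3LYP-D3(BJ)/def2-SVP, the gas phase, with a barrier measured from the reactant at its lowest located minimum. The barrier comes now. From the 4-(trifluoromethyl)phenyl member to the 4-methoxyphenyl member the barrier in electronic energy above the reactant at its lowest located minimum at ωB97M-V/def2-TZVP//B3LYP-D3(BJ)/def2-SVP in the gas phase goes up by 2.4 kcal/mol, from 46.8 kcal/mol to 49.2 kcal/mol.

Next I look at each member's transition state. The bond orders are of Wiberg's kind, in the IAO basis, at B3LYP-D3(BJ)/def2-SVP. The group sits on N9. The bond to ask about now is N9-N4. How long is it, and what share of its change in bond order has it made? Then I put the same two questions to C6-N7. The two members are about the same in the C6-N7 distance, the N9-N4 distance, the share of its change in bond order that C6-N7 has made and the share of its change in bond order that N9-N4 has made, all at the transition state.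

Where on the path does each saddle point stand? The transition state is late in both members.

I move on to the end of the step, with the open chain and dinitrogen apart from each other. The reaction energy in electronic energy between the separate, relaxed molecules of the two sides at ωB97M-V/def2-TZVP//B3LYP-D3(BJ)/def2-SVP in the gas phase for the 4-(trifluoromethyl)phenyl member, 20.8 kcal/mol, is lower than that for the 4-methoxyphenyl member, 22.9 kcal/mol.

I make one last comparison, at the geometry's own level. The barrier in electronic energy above the reactant at its lowest located minimum at B3LYP-D3(BJ)/def2-SVP in the gas phase for the 4-methoxyphenyl member, 41.2 kcal/mol, is higher than that for the 4-(trifluoromethyl)phenyl member, 39.3 kcal/mol.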